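Start with what hangs on the reacting atoms in `Br[C:7]#[N+:6][O-:9].CC[C:4]#[C:8]C(=O)OC>>CC[c:4]1[c:7](Br)[n:6][o:9][c:8]1C(=O)OC`. As drawn, from left to right, this step is a 1,3-dipolar cycloaddition of a nitrile oxide to an alkyne. In the nitrile oxide `[O-:9][N+:6]#[C:7]Br`, a bromine atom sits on C7, and C7 is drawn with a triple bond to N6; N6 carries the formal positive charge, and O9, bonded to N6, carries the formal negative charge. The alkyne `CC[C:4]#[C:8]C(=O)OC` has its triple bond between C4 and C8: an ethyl group sits on C4 and a methyl ester group on C8, with the ester's carbonyl carbon bonded directly to C8. Two bonds form: C7-C4 joins the carbon end of the nitrile oxide to the ethyl-bearing alkyne carbon, and O9-C8 joins its oxygen end to the ester-bearing alkyne carbon. The product `CC[c:4]1[c:7](Br)[n:6][o:9][c:8]1C(=O)OC` is an isoxazole, a ring of five atoms in the order C4, C7, N6, O9, C8. As drawn, N6 and O9 carry no formal charge in it. C7-N6 and C4-C8, each drawn triple in its reactant, are ring bonds in the product. The structures are the gas-phase ones throughout, and a solvent model is laid on them in single-point calculations; all barriers rest on electronic energies from B3LYP-D3(BJ)/def2-SVP; each barrier stands above the separated molecules. In the gas phase this step's barrier is 7.5 kcal/mol; in a conductor-like polarizable continuum model of toluene it is 8.5 kcal/mol, a shift of +1.0 kcal/mol with the change of medium. With 285 steps of this class counted, eight of ten shifts lie from +0.6 kcal/mol to +1.6 kcal/mol, around a median of +1.1 kcal/mol; this step, itself counted, lies within that span. With a further step of the class in view, add 1.1 kcal/mol to the value in the gas phase, and the result estimates that step's barrier in the conductor-like model of toluene; the margin on that is 0.5 kcal/mol, the span's greatest distance from the median; such a margin leaves the continuum model's own error aside. With this step's own numbers the rule reads 7.5 kcal/mol plus 1.1 kcal/mol, or 8.6 kcal/mol, beside 8.5 kcal/mol computed in the conductor-like model of toluene; the two lie 0.1 kcal/mol apart, inside the margin; without the 1.1 kcal/mol of the rule the gap is 1.0 kcal/mol.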